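Notes to self, one reaction step. What the forecaster could see: the two structures, the bonds that change, the level, the medium and the question asked. What it could not see: any number from the calculation.

The reaction as drawn is `Fc1cccc([N:7]=[N+:5]=[N-:1])c1.FC(F)(F)C[C:4]#[CH:8]>>Fc1cccc(-[n:7]2[n:5][n:1][c:4](CC(F)(F)F)[cH:8]2)c1`. The step drawn here, read from left to right, is a 1,3-dipolar cycloaddition of an azide to an alkyne. Partner A is `[N-:1]=[N+:5]=[N:7]c1cccc(F)c1`, which bears N1, N5 and N7, and partner B is `[CH:8]#[C:4]CC(F)(F)F`, which bears C4 and C8.

Reading the labels off the drawing: N7 carries the fluorophenyl ring, N5 is the central nitrogen and N1 is the terminal one. C8 is the alkyne carbon with the hydrogen, and C4 carries the trifluoroethyl group. Two bonds form, N7-C8 and N1-C4. The product has a five-membered ring of three nitrogens and two carbons.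

The forecaster reasoned from the substituents. It judged that the meta fluorine and the trifluoroethyl group would act through inductive pull alone. It concluded that neither partner should be strongly activated. It expected the step to behave like a plain aryl azide adding to a plain alkyne. It expected the inductive pull on the alkyne to take a touch off the barrier. On the geometry, the forecaster reasoned that C8 would carry the larger coefficient for attack by N7. It expected N7-C8 to be the shorter forming bond, and N1-C4 should be the longer one. Both distances should stay far from full bond lengths, and both partners should be only partly bent. It concluded that the transition state should sit in the middle of the path.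

Now the energies. Unless the sentence names something else, read every energy as electronic energy at ωB97M-V/def2-TZVP on geometries from B3LYP-D3(BJ)/def2-SVP in the gas phase and every barrier as measured from the separated molecules. Overall the step comes with a -73.3 kcal/mol reaction energy between the separate, relaxed molecules of the two sides, in electronic energy at ωB97M-V/def2-TZVP//B3LYP-D3(BJ)/def2-SVP in the gas phase. The climb to the saddle point is the next question. Keeping the structures of the saddle point and of the minima on both sides as B3LYP-D3(BJ)/def2-SVP gave them, the barrier in electronic energy above the separated molecules in the gas phase is 13.7 kcal/mol at B3LYP-D3(BJ)/def2-SVP, 16.9 kcal/mol at B3LYP-D3(BJ)/def2-TZVP, 17.9 kcal/mol at M06-2X/6-31G(d), 21.3 kcal/mol at ωB97X-D/def2-TZVP and 19.4 kcal/mol at ωB97M-V/def2-TZVP. The blind forecast of 19.0 kcal/mol for the barrier in electronic energy above the separated molecules at ωB97M-V/def2-TZVP//B3LYP-D3(BJ)/def2-SVP in the gas phase came out 0.4 kcal/mol too low, which counts as a hit.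

Next, how that climb looks from each partner's side. The electronic distortion energy of partner B at B3LYP-D3(BJ)/def2-SVP in the gas phase, 7.6 kcal/mol, is smaller than that of partner A, 18.7 kcal/mol. Set against this stands an electronic interaction energy of -12.7 kcal/mol between the two distorted partners at the transition state at B3LYP-D3(BJ)/def2-SVP in the gas phase.

The frontier orbitals are worth writing down here too. Partner A has the HOMO of partner A at -6.6 eV at B3LYP-D3(BJ)/def2-SVP and the LUMO of partner A at -1.3 eV at B3LYP-D3(BJ)/def2-SVP. Partner B has the HOMO of partner B at -7.9 eV at B3LYP-D3(BJ)/def2-SVP and the LUMO of partner B at 0.5 eV at B3LYP-D3(BJ)/def2-SVP. The gap from the HOMO of partner A to the LUMO of partner B at B3LYP-D3(BJ)/def2-SVP, 7.1 eV, is larger than the gap from the HOMO of partner B to the LUMO of partner A at B3LYP-D3(BJ)/def2-SVP, 6.6 eV.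

On to the saddle point itself, which has a single imaginary frequency of 375i cm-1. Now its geometry, one forming bond at a time. At the aryl end, the optimised structure has an N7-C8 distance of 2.20 Å at the transition state. The forecast of 2.18 Å for N7-C8 came out 0.02 Å too short, which counts as a hit. At the other end of the azide sits an N1-C4 distance of 2.15 Å. The forecast of 2.30 Å for N1-C4 came out 0.15 Å too long, which counts as a hit. For scale, the finished ring has an N7-C8 distance of 1.36 Å at the product end of the path and an N1-C4 distance of 1.37 Å. The motion over the saddle point is worth a line as well: N7-C8 makes up 33% of the stretching of the two forming bonds in the imaginary mode, and N1-C4 makes up 67% of the stretching of the two forming bonds in the imaginary mode.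

Then the electrons. The charges are IAO charges and the bond orders are of Wiberg's kind, in the IAO basis, at B3LYP-D3(BJ)/def2-SVP. The forming bonds stand at a bond order of 0.27 for N7-C8 at the transition state and a bond order of 0.30 for N1-C4. Inside the two partners, the same structure has a bond order of 2.11 for N5-N1 and a bond order of 2.54 for C8-C4. Across the pair, partner A has taken up 0.03 e of charge at the transition state, and partner B has given up 0.03 e of charge at the transition state. For N7, the calculation sets a charge of -0.25 e on N7 at the reactant end of the path beside a charge of -0.17 e on N7 at the transition state. For C8, the pair of values is a charge of -0.21 e on C8 at the reactant end of the path and a charge of -0.17 e on C8 at the transition state.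

That leaves the progress of the bonds. N7-C8 stands at 22% of its change in bond order, and N1-C4 stands at 23% of its change in bond order. At the transition state, N1-C4 and N7-C8 are about equally far along, and the calculation has a synchronicity of 0.98 at the transition state. Along the path the bonds change in one stage. Finally, the place of the saddle point on the path: the blind forecast that the transition state would be central does not hold: the transition state is early.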